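Of the bonds at stake in `C/[N:2]=[C:7](O)/[CH:4]=[CH:8]\C>>C[N:2]1[C:7](O)=[CH:4][CH:8]1C`, C8-N2 is the one to be made, while C4-C8, C7-C4 and C7-N2 each change their order. What changes in this step is this: a carbon-nitrogen bond forms, a carbon-carbon single bond becomes a double bond, a carbon-carbon double bond becomes a single bond and a carbon-nitrogen double bond becomes a single bond; the class of this step holds steps that start from one molecule, taken from a public data set and computed anew, that share one pattern of such changes with it. Membership goes by the changing bonds and by which of them share an atom, not by what else the molecule bears; the largest member has 9 non-hydrogen atoms. The reactant is an imidic acid built on a chain of four atoms, N2, C7, C4 and C8, bonded in that order. N2 bears a methyl group and is double-bonded to C7, and C7 bears a hydroxyl group. C4 and C8 each bear one hydrogen and are joined by a double bond, and C8 also bears a methyl group. Across that double bond the methyl group on C8 is drawn cis to C7; across the double bond at N2 the methyl group on N2 is drawn trans to C4. N2 and C8, the two ends of the chain, are bonded to each other in the product alone. C4-C8 drops to a single bond, C7-C4 rises to a double bond and C7-N2 drops to a single bond. What is new in the product is a four-membered ring closed by C8-N2, with its double bond between C7 and C4. N2 now bears three single bonds, and C8 is a stereocentre bearing a methyl group, a hydrogen, N2 and C4. In this class one molecule passes through the saddle point; its barriers here are measured from the minimum at the reactant end of the path, at B3LYP-D3(BJ)/def2-SVP, gas phase, on that level's own geometries and harmonic frequencies. To the electronic barrier is added the change in zero-point energy, the energy that a molecule's vibrations keep even at absolute zero. In electronic energy the barrier is 49.2 kcal/mol, with zero-point energy 48.2 kcal/mol: this step's correction comes to -1.0 kcal/mol. 212 of this class's steps give a median correction of -1.3 kcal/mol; their middle four fifths span -2.0 kcal/mol to -0.8 kcal/mol; the step told here lies inside that range. With only the electronic barrier of a further step in hand: take off 1.3 kcal/mol, keep 0.7 kcal/mol as margin; at least four of five counted steps lay inside. What the median correction gives here, 47.9 kcal/mol, misses the computed 48.2 kcal/mol by 0.3 kcal/mol: inside the margin.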